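`O=[S:9]1(=O)[CH2:8][CH:2]=[C:3](c2ccc(Cl)cc2)[CH2:1]1>>O=[S:9]=O.Clc1ccc([C:3]([CH:2]=[CH2:8])=[CH2:1])cc1`

`O=[S:9]1(=O)[CH2:8][CH:2]=[CH:3][CH2:1]1>>O=[S:9]=O.[CH2:8]=[CH:2][CH:3]=[CH2:1]`

The two reactions shown share their class: either one, taken from left to right as drawn, is a cheletropic loss of sulfur dioxide from a 3-sulfolene to a diene.

Same skeleton in both, so I'll do this once for the 4-chlorophenyl member and the hydrogen member. Left-hand side: a single ring molecule, the ring running S9, C8, C2, C3, C1 and back to S9, with the oxygens on S9 and a double bond between C2 and C3. Right-hand side: two separate molecules, sulfur dioxide, made of S9 and its oxygens, and an open diene with the carbon chain C8, C2, C3, C1.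

What's gone on the right: C8-S9 breaks and C1-S9 breaks, which opens the ring. What's new: C8-C2 rises to a double bond and C3-C1 rises to a double bond, while C2-C3 drops to a single bond.

The one difference is the group on C3: a 4-chlorophenyl group in the 4-chlorophenyl member, a hydrogen in the hydrogen member. On the left, C3 is a ring carbon of the double bond, next to C1, which carries a bond to S9. On the right, C3 is an inner carbon of the diene. On both sides, then, the group sits directly on an atom whose carbon-carbon bonds change, and one atom further off from C1, where a bond to S9 breaks.

A reaction energy is, for both members, the difference between the separate, relaxed molecules of the two sides, left-hand side subtracted from right-hand side; the reaction energies compared are electronic ones, for the gas phase; two reaction energies within 1.0 kcal/mol of each other are too close to call; otherwise the more negative one is named as the lower; the four numbers rest on the structures optimised at B3LYP-D3(BJ)/def2-SVP.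

The 4-chlorophenyl member's reaction energy at B3LYP/def2-SVP amounts to 3.2 kcal/mol, the hydrogen member's to -0.5 kcal/mol; the difference comes to 3.7 kcal/mol, and the lower value belongs to the hydrogen member.

At B3LYP-D3(BJ)/def2-SVP the reaction energy of the 4-chlorophenyl member is 9.3 kcal/mol and that of the hydrogen member 6.0 kcal/mol, so that the hydrogen member lies 3.3 kcal/mol lower.

The difference, the hydrogen member's reaction energy less the 4-chlorophenyl member's, is what a formal exchange would cost or give: the hydrogen member's reaction forwards together with the 4-chlorophenyl member's backwards.

On going from B3LYP/def2-SVP to B3LYP-D3(BJ)/def2-SVP the reaction energy of the 4-chlorophenyl member shifts by +6.1 kcal/mol, the one of the hydrogen member by +6.5 kcal/mol; the difference between the two changes by 0.4 kcal/mol, from -3.7 kcal/mol to -3.3 kcal/mol.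

The count for this class covers 397 pairs built from 293 reactions: a reaction energy shifts by 7.8 kcal/mol in the median, a difference by 0.3 kcal/mol (sizes only); eight in ten differences change by 0.9 kcal/mol at most; of 300 pairs with a lower member at B3LYP/def2-SVP, that member is still the lower at B3LYP-D3(BJ)/def2-SVP in 284, the other one in none, and the call is too close in 16; this pair is part of that count.

Looking ahead to the next pair of this class, take the difference as it stands at B3LYP/def2-SVP and use that value at B3LYP-D3(BJ)/def2-SVP: eight pairs out of ten stay within 0.9 kcal/mol; the lower member stays the lower in 284 of 300 pairs that can be ranked; the 0.3 kcal/mol of a difference compares with 7.8 kcal/mol for a reaction energy on its own: at least double; what is measured is the change of level, not the error of either level.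

The rule, applied to this pair, misses by 0.4 kcal/mol, within the 0.9 kcal/mol allowed; at B3LYP/def2-SVP as at B3LYP-D3(BJ)/def2-SVP, the lower reaction energy belongs to the hydrogen member.

How often such an estimate holds was counted on some computed cases of the class; for further cases it may hold less often.

B3LYP-D3(BJ)/def2-SVP puts the reaction energies too low: on the same geometries ωB97M-V/def2-TZVP gives +18.4 kcal/mol for the 4-chlorophenyl member and +16.6 kcal/mol for the hydrogen member.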